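Take the reaction as drawn, `C=[C:7](C/[CH:1]=[N:2]/C)[CH2:3][NH2:8]>>[NH:8]=[CH2:3].C=[C:7]1C[CH:1]1[NH:2]C`, and start with the groups on and next to the reacting atoms. The steps of its class are taken from two public data sets and computed anew: those in which the same pattern of bonds between the same elements forms, breaks and changes in order.

What sits at C7? It is an alkene carbon: a methylene end is double-bonded to it, and it carries two further carbons, C3 and an unlabelled methylene carbon. That unlabelled carbon leads on to C1, the carbon of an imine, which bears one hydrogen and is double-bonded to N2. N2 bears a methyl group. C3 is a methylene carbon between C7 and N8, and N8 is the nitrogen of a primary amine, with two hydrogens, one of them named H8. So you are looking at one open chain with an amine on one arm of C7 and an imine on the other.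

Which bonds have to change? Track H8 and you see N8-H8 break and N2-H8 form. On the carbon side, C3-C7 breaks and C7-C1 forms. C3-N8 rises to a double bond, and C1-N2 drops to a single bond. At the saddle point the reacting atoms C7, C1, N2, H8, N8 and C3 form a ring of six atoms.

What do you get? Two molecules. One is methanimine, `[CH2:3]=[NH:8]`, a new double bond between carbon and nitrogen. The other, `C=[C:7]1C[CH:1]1[NH:2]C`, is a methylenecyclopropane: its three-membered ring is new, built from C7, C1 and the unlabelled carbon, and C1 now bears an amine nitrogen with a methyl group and H8.

Both barriers are electronic energies in the gas phase, counted from the minimum at the reactant end of the path, on geometries from B3LYP-D3(BJ)/def2-SVP. At B3LYP/def2-SVP this step's barrier is 76.9 kcal/mol, at B3LYP-D3(BJ)/def2-SVP 76.0 kcal/mol: a move by -0.9 kcal/mol. Of its class 42 steps are computed alike: for them that move has a median of -0.8 kcal/mol, and eight of ten lie between -2.1 kcal/mol and +0.1 kcal/mol: this step lies inside that span. Add the class's median to a barrier at B3LYP/def2-SVP: in eight of ten or more of these steps the sum lay within 1.3 kcal/mol of the barrier at B3LYP-D3(BJ)/def2-SVP; on a next step of the class allow for as much. For this step the sum is 76.1 kcal/mol and the barrier at B3LYP-D3(BJ)/def2-SVP 76.0 kcal/mol: 0.1 kcal/mol apart, within the allowance; with nothing added the two barriers lie 0.9 kcal/mol apart; this step is itself among the 42 steps counted. B3LYP-D3(BJ)/def2-SVP puts this step's barrier too low: on the same geometries ωB97M-V/def2-TZVP gives 84.6 kcal/mol.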